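Which groups are attached to the carbons that react in `CO[C@@H:7]1[C:6](=O)[CH:8]=[C:4]1c1ccc(Cl)cc1>>CO/[CH:7]=[C:4](/c1ccc(Cl)cc1)[CH:8]=[C:6]=O`? On the left, C7 bears a methoxy group and one hydrogen, C4 bears a para-chlorophenyl group, C8 bears one hydrogen, and C6 bears the carbonyl oxygen.

The step drawn here, read from left to right, is an electrocyclic ring opening of a cyclobutenone to a vinylketene.

How are these carbons joined in the reactant? They make up a four-membered ring, read round in the order C7, C6, C8, C4. C6 is a ketone carbon with single bonds to its two ring neighbours, C7 and C8. C8 and C4 share the one ring double bond, and C4 is joined to C7 by a single bond. C7 is the only saturated ring carbon, and it is drawn as a stereocentre. The methoxy group therefore stands on the ring carbon between the carbonyl carbon and the aryl-bearing alkene carbon.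

Which bonds change? One bond breaks: C6-C7, the ring bond between the carbonyl carbon and the carbon with the methoxy group. C6-C8 rises to a double bond. C4-C7 rises to a double bond. C8-C4 drops to a single bond. These three changes of order run along the chain of C6, C8, C4 and C7. Reactant and product have the same atoms, and the two are isomers.

What is new in `CO/[CH:7]=[C:4](\[CH:8]=[C:6]=O)c1ccc(Cl)cc1`? The four-membered ring has opened to a chain. C6 is now the central carbon of a ketene, double-bonded to its oxygen on one side and to C8 on the other. C7 is now an alkene carbon, bearing its methoxy group and its hydrogen on a new double bond to C4, and its stereocentre is gone.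

On geometries from B3LYP-D3(BJ)/def2-SVP throughout: electronic energies in the gas phase, with barriers from the reactant at its lowest located minimum. 33.5 kcal/mol at B3LYP/def2-SVP, 33.2 kcal/mol at B3LYP-D3(BJ)/def2-SVP: this step's barrier moves by -0.3 kcal/mol between the two. The class's own record, 578 steps computed alike: a median move of -0.5 kcal/mol, eight of ten from -1.3 kcal/mol to +0.1 kcal/mol: this step lies inside that span. The class's median move, -0.5 kcal/mol, is small: what counts on a next step of this class computed alike is the allowance: the barrier at B3LYP/def2-SVP with the median added came within 0.8 kcal/mol of the barrier at B3LYP-D3(BJ)/def2-SVP in eight of ten or more of these steps. For this step too the sum came within the allowance: 33.0 kcal/mol, 0.2 kcal/mol from its barrier at B3LYP-D3(BJ)/def2-SVP.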